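A: The step as drawn: `S(c1nc(SC)c2c(c([C@H]3[C@H](O)[C@H:8](O)[C@H](O3)CO)n[nH]2)n1)C.[O:1][N:4]1C(=O)c2ccccc2C1=O>>[C@@H]1(O[C@@H](c2n[nH]c3c2nc(SC)nc3SC)[C@@H]([C:8]1O)O)CO.C1(c2ccccc2C(=O)[N:4]1[OH:1])=O`. C8 is a member of the five-membered sugar ring, and it bears a hydroxyl group and H8. Its ring neighbours are the carbon with the hydroxymethyl group and a second carbon with a hydroxyl group.

B: And the other reactant?

A: In the phthalimide oxyl, O1 is bonded to N4, and N4 stands between the two carbonyl carbons of a five-membered ring fused to a benzene ring.

B: What has to change between the two sides?

A: H8-O1 forms and C8-H8 breaks. In the drawn product C8 bears the hydroxyl group and no hydrogen, and O1 bears the former H8.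

Read left to right, the step is a hydrogen atom transfer to the phthalimide N-oxyl radical.

B: How long are the two bonds to H8 at the transition state, and how do they compare with the two sides?

A: The reactant has C8-H8 of length 1.09 Å at the reactant end of the path. The optimised transition state shows lengths of 1.26 Å for H8-O1 and 1.29 Å for C8-H8. The product has H8-O1 of length 0.99 Å in the path's last minimum.

B: O1 is bonded to N4 on both sides as drawn. What do the computed geometries give for that bond?

A: They have N4-O1 of length 1.25 Å at the start of the path and an N4-O1 distance of 1.32 Å in the transition state. The product shows N4-O1 of length 1.36 Å at the end of the path.

B: How high is the barrier, and what of the products?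

A: For the energies, barriers count from the partners' complex, in gas-phase free energy (low modes after Grimme, at 298 K and 1 atm). Both geometries and energies are those of OrbMol v2, a neural network potential. The potential was trained to match ωB97M-V with def2-TZVPD. Each electronic energy holds a correction from a small network taught on related steps at the potential's target DFT level. The calculation gives this step a 19.3 kcal/mol barrier. For the step as a whole it has an 11.9 kcal/mol reaction energy, between the path's two minima, the products staying together as one complex. Just one starting arrangement and conformer of the partners was followed. The correction enters the electronic energy only, and the thermal terms are the potential's own.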